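I start with what the forecaster could see. It had the two drawn structures, the list of bonds that change, and the question. It had no number from any calculation.

The step is `C[C:1](=[O:3])[NH:4][O:5][CH3:9]>>C/[C:1](=[O+:3]/[CH3:9])[NH:4][O-:5]`. I read it off the drawing. A methyl group sits on O5. It moves to the carbonyl oxygen O3. C9-O3 forms. C9-O5 breaks. The reacting atoms O3, C1, N4, O5 and C9 close a ring of five atoms at the transition state. In the product O3 carries a formal positive charge and O5 a formal negative one.

Now the forecast. The forecaster reasoned that a methyl transfer would want the two oxygens and the carbon in a line. It reasoned that a ring of five atoms could not give that line, so the barrier should go up. The forecaster argued that separating charge with no solvent around should cost energy as well. From both costs it expected a high barrier. The forecaster judged the step to be endothermic, and it concluded that the transition state should therefore be late. It expected the new bond to oxygen to be the shorter of the two at that point. It expected the old bond to be clearly stretched, and both should be long for single bonds between carbon and oxygen.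

I turn to the calculated geometry. At the start the calculation gives a C9-O5 distance of 1.42 Å at the reactant end of the path. The saddle point shows lengths of 2.04 Å for C9-O3 and 2.15 Å for C9-O5 at the transition state. At the far end the calculation gives a C9-O3 distance of 1.44 Å at the product end of the path. The saddle point has a single imaginary frequency of 543i cm-1. On the course of events, along the path the bonds change in one stage.

How far has each bond gone? One convention before I answer: by bond order is meant the Wiberg bond order in the IAO basis, by charge the IAO charge, at B3LYP-D3(BJ)/def2-SVP. The calculation gives a C9-O3 bond order of 0.43 at the transition state and a C9-O5 bond order of 0.43. Averaged over both, the two forming and breaking bonds have made 51% of their change in bond order on average. For the charge on the oxygen that gives up the methyl, the calculation gives -0.29 e on O5 at the reactant end of the path and then -0.46 e on O5 at the transition state.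

Now I need an energy. The convention: barriers are counted from the minimum at the reactant end of the path; unless something else is named they are given in electronic energy, in the gas phase, at ωB97M-V/def2-TZVP//B3LYP-D3(BJ)/def2-SVP. The calculation gives a barrier of 64.2 kcal/mol in electronic energy above the minimum at the reactant end of the path at ωB97M-V/def2-TZVP//B3LYP-D3(BJ)/def2-SVP in the gas phase. For the whole step it gives a reaction energy of 24.6 kcal/mol in electronic energy between the minima at the two ends of the path at ωB97M-V/def2-TZVP//B3LYP-D3(BJ)/def2-SVP in the gas phase.

The verdicts, one at a time. On the height: the blind forecast of 52.0 kcal/mol for the barrier in electronic energy above the minimum at the reactant end of the path at ωB97M-V/def2-TZVP//B3LYP-D3(BJ)/def2-SVP in the gas phase came out 12.2 kcal/mol too low. On the new bond: the blind forecast of 1.88 Å for C9-O3 at the transition state came out 0.16 Å too short. On the old bond: the forecast of 2.05 Å for C9-O5 came out 0.10 Å too short, which counts as a hit. On the place of the saddle point along the path: the blind forecast that the transition state would be late does not hold: this is a central transition state.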